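Bonds to account for in `O=C1N2C(=C([C@@H]3OCCC3)S[C@@H]2[C@H](C1)C(=O)O)[C@@]([NH2+:7]CCC)(OCC(F)(F)F)[O-:5].c1ccc[nH:9][c:6]1=[O:1]>>[C@@]([NH:7]CCC)(OCC(F)(F)F)(C1N2C(C[C@@H]([C@H]2SC=1[C@@H]1OCCC1)C(O)=O)=O)[OH:5].c1c[c:6]([n:9]cc1)[OH:1]`: O5-H9 and H7-O1 form, N7-H7 and N9-H9 break. O1-C6 turns into a single bond, drawn double in the pyridone and single in the product.

As drawn, the step is a proton relay via 2-pyridone which converts a zwitterionic tetrahedral adduct into the neutral form.

Who sits where, from the drawing. N7 carries a propyl group, H7 and one further hydrogen, and it has the positive formal charge. O5 has the negative formal charge. Both atoms hang on one tetrahedral carbon, which also bears the trifluoroethoxy group and a carbon of the fused ring system with the sulfur. In the pyridone, N9 bears H9 and its ring neighbour C6 bears O1. The pyridone is therefore involved at two atoms: H9 goes from N9 to O5, and H7 goes from N7 to O1. In the product, the ring is drawn as a hydroxypyridine, and the adduct has a neutral nitrogen and a hydroxyl group at O5.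

Open questions for the saddle point: where does H9 sit between N9 and O5, and where does H7 sit between N7 and O1? Do the two hydrogens give the same picture?

Reference lengths come from the two sides. The reactant has an N7-H7 distance of 1.04 Å at the start of the path and N9-H9 measuring 1.05 Å at the path's start. The product has O5-H9 measuring 0.99 Å at the path's product end and H7-O1 measuring 1.01 Å at the product end.

Now the saddle point. Of the two new bonds, which is the tighter one at the saddle point? H7-O1 in the transition structure, 1.49 Å, is longer than O5-H9, 1.15 Å. And which breaking bond has stretched further? N9-H9 in the transition state, 1.35 Å, is longer than N7-H7, 1.10 Å.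

Next, the electronic side of the same picture. The bond orders are of Wiberg's kind, taken from GFN2-xTB. Around H9, the transition state has a bond order of 0.49 for O5-H9 at the saddle beside a bond order of 0.37 for N9-H9. Around H7, it has a bond order of 0.19 for H7-O1 beside a bond order of 0.70 for N7-H7. The pyridone's carbonyl bond shows a bond order of 1.40 for O1-C6.

Last questions: how high is this saddle point, and on which side of zero does the step finish?

The origin of both geometries and energies is OrbMol v2, a neural network potential. For the energies, gas-phase free energy (1 atm, 298 K, Grimme's treatment of low modes) is meant, measured from the minimum at the start of the path, where nothing else is named; at the reactant end the molecules lie together as one complex. The calculation returns a barrier of 1.2 kcal/mol. The computed balance of the step is a -1.3 kcal/mol reaction energy, between the path's two minima, where the products remain together as one complex. The path was traced from a single initial conformer. The potential aims to copy ωB97M-V with def2-TZVPD. To agree with DFT on similar steps, the energy of the saddle point was lowered by three tenths of a kcal/mol.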